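The bonds to make and break come straight from the drawing `C1CC1[N+:5](=[CH2:10])[CH-:9]/[CH:4]=[CH:3]\[CH3:1]>>C1CC1[N:5]([CH3:10])/[CH:9]=[CH:4]\[CH:3]=[CH2:1]`: H1-C10 forms and H1-C1 breaks.

As drawn, from left to right, this step is a [1,6] shift of hydrogen from a methyl group, cis to the dipole on the far carbon of the vinyl group, to the methylene end of a vinyl azomethine ylide, giving an N-methyl-1-aminodiene.

The reactant is a neutral molecule with two formal charges: N5 carries the plus charge and C9, a carbon with one hydrogen, carries the minus charge. N5 is double-bonded to C10, a methylene carbon, and also bears a cyclopropyl group. C9 is bonded to C4, and C4 is double-bonded to C3, which carries the methyl carbon C1 with its three hydrogens, H1 among them. The product has no formal charges. N5 is a neutral nitrogen there, with three single bonds: to the cyclopropyl group, to C9 and to C10, which is now a methyl carbon. C1 is a terminal methylene carbon in the product. N5-C10 drops to a single bond and C3-C4 drops to a single bond. C1-C3 rises to a double bond and C4-C9 rises to a double bond.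

Electronic energies in the gas phase are used throughout; one set of geometries, optimised at B3LYP-D3(BJ)/def2-SVP, serves both levels; a reaction energy is the difference between the reactant and the product, each at its lowest located minimum. For this step the calculation gives a reaction energy of -26.5 kcal/mol at M06-2X/def2-TZVP and of -28.1 kcal/mol at ωB97M-V/def2-TZVP; that is a shift of -1.6 kcal/mol. Over 127 counted steps of this class, the shift has a median of -1.7 kcal/mol, eight of ten from -2.6 kcal/mol to -1.0 kcal/mol; among those counted, this step lies inside that span. For a further step in this class, the reaction energy at ωB97M-V/def2-TZVP is estimated as the one at M06-2X/def2-TZVP less 1.7 kcal/mol, allowing 0.9 kcal/mol, as far as that span reaches from the median; the margin is on the shift between the two levels alone, not on how accurate either level is; in this class the margin exceeds half of the median shift (0.9 kcal/mol against 1.7 kcal/mol): eight of ten counted steps shift the same way, by anything from -2.6 kcal/mol to -1.0 kcal/mol, so the rule gives the direction rather than the size. Applied to this step, the rule turns -26.5 kcal/mol into -28.2 kcal/mol (less 1.7 kcal/mol); the calculation at ωB97M-V/def2-TZVP has -28.1 kcal/mol; the difference, 0.1 kcal/mol, is inside the margin; the rule aside, 1.6 kcal/mol separates the value at M06-2X/def2-TZVP from the value at ωB97M-V/def2-TZVP.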